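The alkyne `CN(C)C(=O)C[C:6]#[CH:4]` ends in C4, a carbon that carries one hydrogen; its inner carbon, C6, carries a methylene group, and that methylene group is bonded to the carbonyl carbon of the dimethylamide group. The partner `C[S:2][OH:3]` has S2 as its central atom, with a methyl group on one side and O3 on the other, and O3 carries the hydrogen H3. Drawn as one step, the two molecules react as `CN(C)C(=O)C[C:6]#[CH:4].C[S:2][OH:3]>>CN(C)C(=O)C[C:6](=[CH2:4])[S@@:2](C)=[O:3]`. The step drawn here, read from left to right, is a syn addition of a sulfenic acid to an alkyne over five centres, giving the vinyl sulfoxide. Reading the two sides against each other gives the changes at the reacting atoms: C6-S2 forms, C4-H3 forms, and O3-H3 breaks, so H3 passes from oxygen to the terminal carbon while sulfur ends up on the inner carbon. C4-C6 is drawn triple on the left and double on the right, and S2-O3 goes from single to double. The methyl group on S2 and the amide side chain stay as they are drawn.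

Three questions open up from here. How high is the saddle point that connects the two sides? From which starting point is that height counted? And how much of the number depends on the level of theory, with the structures held fixed?

For the height itself a convention is needed: unless something else is named, barriers are counted from the separated molecules and given in electronic energy, in the gas phase, at ωB97M-V/def2-TZVP//B3LYP-D3(BJ)/def2-SVP. On that count the step has a 12.4 kcal/mol barrier at ωB97M-V/def2-TZVP//B3LYP-D3(BJ)/def2-SVP in the gas phase, in electronic energy, above the separated molecules. The two partners can also meet first in a complex, and this minimum at the reactant end of the path is a starting point of its own. This starting point brings a 19.1 kcal/mol barrier at ωB97M-V/def2-TZVP//B3LYP-D3(BJ)/def2-SVP in the gas phase, in electronic energy, above the complex of the two partners. How far apart do the two zeros lie at the level of the geometries? Counted from the complex of the two partners the barrier in electronic energy at B3LYP-D3(BJ)/def2-SVP in the gas phase is 10.8 kcal/mol higher than counted from the separated molecules. One caution: in a basis of this size each partner borrows the other's basis functions once the two are close, which lowers the complex and the transition state by a few kcal/mol against the separated molecules (basis-set superposition).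

The level of theory is the other thing that varies here. What does each level make of the same structures? With the saddle point and the minima on both sides kept as optimised at B3LYP-D3(BJ)/def2-SVP, the barrier in electronic energy above the separated molecules in the gas phase comes to 6.5 kcal/mol at B3LYP-D3(BJ)/def2-SVP, 13.1 kcal/mol at B3LYP/6-31G(d), 8.0 kcal/mol at B3LYP-D3(BJ)/def2-TZVP, 4.0 kcal/mol at PBE0-D3(BJ)/def2-SVP and 12.4 kcal/mol at ωB97M-V/def2-TZVP. Each of these can be set beside the geometry's own level. Set against B3LYP-D3(BJ)/def2-SVP, B3LYP/6-31G(d)//B3LYP-D3(BJ)/def2-SVP raises the barrier, counted from the separated molecules, by 6.6 kcal/mol; both barriers are in electronic energy in the gas phase. Next, set against B3LYP-D3(BJ)/def2-SVP, B3LYP-D3(BJ)/def2-TZVP//B3LYP-D3(BJ)/def2-SVP raises the barrier, counted from the separated molecules, by 1.5 kcal/mol; both barriers are in electronic energy in the gas phase. Last, set against B3LYP-D3(BJ)/def2-SVP, PBE0-D3(BJ)/def2-SVP//B3LYP-D3(BJ)/def2-SVP lowers the barrier, counted from the separated molecules, by 2.5 kcal/mol; both barriers are in electronic energy in the gas phase.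

What remains is where the step leads: the path ends at `[CH2:4]=[C:6](CC(=O)N(C)C)[S@@:2](C)=[O:3]`, where C6 bears S2 and C4 bears the former H3. The step has a -16.8 kcal/mol reaction energy at B3LYP-D3(BJ)/def2-SVP in the gas phase, in electronic energy, between the minima at the two ends of the path. The path has a -25.2 kcal/mol reaction energy at ωB97M-V/def2-TZVP//B3LYP-D3(BJ)/def2-SVP in the gas phase, in electronic energy, between the minima at the two ends of the path.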